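`C[C:6]1(C)[N:7]=[N:1][C:9]2(CCC2)[S:8]1`

Note to self, start with the groups: C6 carries two methyl groups, and C9 is a carbon of a cyclobutane ring, with the reaction as drawn being `C[C:6]1(C)[N:7]=[N:1][C:9]2(CCC2)[S:8]1>>C[C:6](C)=[S+:8][C-:9]1CCC1.[N:7]#[N:1]`. The step drawn here, read from left to right, is a loss of dinitrogen from a 2,5-dihydro-1,3,4-thiadiazole to a reactive thiocarbonyl ylide, which goes on to a thiirane in the Barton-Kellogg olefination. The reactant is a five-membered ring of C6, N7, N1, C9 and S8, uncharged as drawn. N7-N1 is its double bond, and S8 links the two carbons. C9 is the spiro centre, shared by the five-membered ring and the four-membered ring. Each nitrogen is bonded to one carbon: N7 to C6, N1 to C9. Two bonds break in this step, C6-N7 and N1-C9, and the five-membered ring opens. One product is dinitrogen, with N7-N1 now a triple bond. In the other product, C6-S8 rises to a double bond, S8 bears a formal positive charge, and C9 bears a formal negative charge. The two barriers are taken from the reactant at its lowest located minimum; one level serves throughout, B3LYP-D3(BJ)/def2-SVP in the gas phase, for geometries and harmonic frequencies too; in this class one molecule passes through the saddle point. The zero-point energy is the vibrational energy left at absolute zero; the saddle point's share less the starting point's is added to the electronic barrier. On this step a correction of -2.8 kcal/mol links the electronic barrier, 30.1 kcal/mol, to the barrier with zero-point energy, 27.3 kcal/mol. Counted over 36 of the class's steps, the correction has a median of -2.5 kcal/mol; the middle four fifths reach from -2.8 kcal/mol to -2.3 kcal/mol; the step told here lies at the lower end of that range. On a further step of the class take 2.5 kcal/mol off the electronic barrier and keep a margin of 0.3 kcal/mol: that held in at least four of five counted steps. 30.1 kcal/mol less 2.5 kcal/mol leaves 27.6 kcal/mol; computed: 27.3 kcal/mol; the gap, 0.3 kcal/mol, lies inside the margin.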